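The bond to make in `C[C:3]([CH+]/[CH:6]=[CH:5]/F)=[CH2:2]>>C[C+:3]1C=[CH:6][C@@H:5](F)[CH2:2]1` is C2-C5, and no bond is drawn as breaking. As drawn, from left to right, this step is a 4 pi electrocyclic ring closure of a pentadienyl cation.

Read the two sides against each other. On the left, C2-C3 and C6-C5 are both drawn double; on the right, each is drawn single. So C2-C3 drops to a single bond and C6-C5 drops to a single bond, while the new link joins the two ends of the open chain. The unlabelled carbon between C3 and C6 carries the drawn positive charge on the left. On the right, that carbon has a double bond to C6, and the positive charge is drawn on C3.

Now the groups. C2 is a methylene end with two hydrogens. C5 carries the fluorine and one hydrogen, and it is a stereocentre as drawn on the right. C3 carries the methyl group. The drawn product is a five-membered ring.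

That leaves plain questions for a chemist with only the drawing in hand. How close do C2 and C5 get at the saddle point? How much double bond is left in C2-C3 and C6-C5 there? Does either end of the new bond change its charge as the two carbons approach? How high is the barrier, and where does the step end?

The optimised saddle point has C2-C5 at 2.30 Å at the transition state, and the ring has C2-C5 at 1.54 Å at the product end of the path. As for how far the bonds have moved, the bond orders are of Wiberg's kind, in the IAO basis and the charges are IAO charges, at B3LYP-D3(BJ)/def2-SVP. The same structure shows C2-C5 with a bond order of 0.32 at the transition state, with C2-C3 with a bond order of 1.47 and C6-C5 with a bond order of 1.32. C2-C5 has covered 26% of the way to its product bond order. The transition state is early.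

Next, the two ends of the new bond, each taken along the path. The methylene carbon has -0.16 e on C2 at the reactant end of the path and -0.20 e on C2 at the transition state. The carbon with the fluorine has 0.32 e on C5 at the reactant end of the path and 0.28 e on C5 at the transition state.

To put a height on the step: what follows is electronic energy at ωB97X-D/def2-SVP on geometries from B3LYP-D3(BJ)/def2-SVP in the gas phase wherever nothing else is named, with each barrier counted from the reactant at its lowest located minimum. For this step the calculation gives an 11.7 kcal/mol barrier in electronic energy above the reactant at its lowest located minimum at ωB97X-D/def2-SVP//B3LYP-D3(BJ)/def2-SVP in the gas phase. Does the medium move that number? Going from the gas phase to a conductor-like polarizable continuum model of acetonitrile at B3LYP-D3(BJ)/def2-SVP, in electronic energy, moves the barrier, counted from the reactant at its lowest located minimum, by 0.8 kcal/mol, which counts as about the same. Going from the gas phase to the SMD (solvation model based on density) continuum model of acetonitrile at B3LYP-D3(BJ)/def2-SVP, in electronic energy, lowers the barrier, counted from the reactant at its lowest located minimum, by 1.5 kcal/mol.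

Where does the step end? It ends with a -16.1 kcal/mol reaction energy in electronic energy between the separate, relaxed molecules of the two sides at ωB97X-D/def2-SVP//B3LYP-D3(BJ)/def2-SVP in the gas phase.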